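Groups at the reacting atoms, read off `FC(F)[C:3]#[N+:2][S-:4].CO[C@@H](C)[CH:6]=[O:5]>>CO[C@@H](C)[C@H:6]1[C:3](C(F)F)=[N:2][S:4][O:5]1`: C3 carries a difluoromethyl group, and C6 carries one hydrogen and a side-chain carbon bearing a methoxy group and a methyl group.

The step drawn here, read from left to right, is a 1,3-dipolar cycloaddition of a nitrile sulfide to a carbonyl group. This way round is one of two ways in which these two partners could add; calculation alone does not settle which way such partners take in an experiment.

Left-hand partner, `FC(F)[C:3]#[N+:2][S-:4]`: a three-atom chain in which C3 is triply bonded to N2, N2 has the formal plus charge and S4, bonded to N2 alone, has the formal minus charge. Its partner, `CO[C@@H](C)[CH:6]=[O:5]`, is an aldehyde, with O5 doubly bonded to C6, and the side-chain carbon next to C6 is a stereocentre as drawn. On the right stands a single molecule, `CO[C@@H](C)[C@H:6]1[C:3](C(F)F)=[N:2][S:4][O:5]1`, with no formal charges and one five-membered ring made of two carbons, a nitrogen, a sulfur and an oxygen. Two bonds are new there: C3-C6 links the nitrile carbon to the carbonyl carbon, and S4-O5 links the sulfur to the carbonyl oxygen. C6-O5 drops to a single bond. C3-N2, triple on the left, stands as a double bond on the right. C6 is drawn as a new stereocentre, bearing O5, C3, its hydrogen and the side chain.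

One set of geometries, optimised at B3LYP-D3(BJ)/def2-SVP, serves both levels; the energies are electronic, in the gas phase; each reaction energy is taken between the separate, relaxed molecules of the two sides. This step's reaction energy reads -17.0 kcal/mol at B3LYP/def2-SVP and -24.9 kcal/mol at B3LYP-D3(BJ)/def2-SVP: the reaction energy shifts by -7.9 kcal/mol. For this class (63 counted steps), shifts run from -9.4 kcal/mol to -5.6 kcal/mol in eight cases of ten, with a median of -7.3 kcal/mol; this step is not among those counted; it lies inside that span. For a further step of this class, take 7.3 kcal/mol off its reaction energy at B3LYP/def2-SVP to estimate the one at B3LYP-D3(BJ)/def2-SVP, give or take 2.1 kcal/mol (how far the span above reaches from its median); the margin is on the shift between the two levels alone, not on how accurate either level is. Applied to this step, the rule turns -17.0 kcal/mol into -24.3 kcal/mol (less 7.3 kcal/mol); the value computed at B3LYP-D3(BJ)/def2-SVP is -24.9 kcal/mol, a gap of 0.6 kcal/mol, inside the margin. With the geometries unchanged, a better level, ωB97M-V/def2-TZVP, gives this step a reaction energy of -35.7 kcal/mol.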